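`O=[C:8]1[CH2:3][C:5](c2ccccn2)=[C:2](C(F)(F)F)[CH2:1][O:6]1>>O=[C:8]=[O:6].FC(F)(F)[C:2]([C:5](c1ccccn1)=[CH2:3])=[CH2:1]`

`N#CC[C:5]1=[C:2](C(F)(F)F)[CH2:1][O:6][C:8](=O)[CH2:3]1>>N#CC[C:5]([C:2](C(F)(F)F)=[CH2:1])=[CH2:3].O=[C:8]=[O:6]`

The two reactions shown share their class: either one, taken from left to right as drawn, is a retro-hetero-Diels-Alder loss of carbon dioxide from a 3,6-dihydro-2-pyranone to a diene.

The 2-pyridyl member and the cyanomethyl member start from the same six-membered ring, built from a ring oxygen, a carbonyl carbon, two methylene carbons and a carbon-carbon double bond, and both carry a trifluoromethyl group on one carbon of that double bond. By label, C8 bears the carbonyl oxygen and is bonded to O6 and C3; C1 joins O6 to C2; C5 and C2 share the double bond. Each left-hand side is that one molecule; each right-hand side holds two, carbon dioxide and an open-chain diene. Two bonds of the left-hand side are gone on the right, C3-C8 and C1-O6. The right-hand side has double bonds at C3-C5, C2-C1 and O6-C8, where the left-hand side has single bonds; C5-C2, double on the left, is single on the right. Carbon dioxide consists of C8, O6 and the carbonyl oxygen; the diene is the chain C3, C5, C2, C1, with C3 and C1 as its methylene ends. The one group that is changed stands on C5: a pyridine ring joined through the ring carbon next to its nitrogen in the 2-pyridyl member, a methylene bearing a cyano group in the cyanomethyl member. On both sides it sits on an atom whose bonds change. On the left, C5 is bonded to C3, one end of C3-C8, and lies two bonds from C1, one end of C1-O6; on the right, C5 is an inner carbon of the diene, bonded to C3 and C2. The ring nitrogen of the one group and the cyano group of the other lie further off.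

The reaction energies compared are electronic ones, for the gas phase; reactants and products keep the structures optimised at B3LYP-D3(BJ)/def2-SVP, at whichever level their energy is computed; two reaction energies within 1.0 kcal/mol of each other are too close to call; otherwise the more negative one is named as the lower; one definition serves both members: right-hand side less left-hand side, taken between the separate, relaxed molecules of the two sides.

The 2-pyridyl member's reaction energy at B3LYP-D3(BJ)/def2-SVP amounts to 4.2 kcal/mol, the cyanomethyl member's to 2.0 kcal/mol; the cyanomethyl member's reaction energy is the lower of the two, by 2.2 kcal/mol.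

The reaction energies at ωB97M-V/def2-TZVP are 2.3 kcal/mol (the 2-pyridyl member) and 0.3 kcal/mol (the cyanomethyl member); the cyanomethyl member's reaction energy is the lower of the two, by 2.0 kcal/mol.

Run the cyanomethyl member's reaction forwards and the 2-pyridyl member's backwards, on paper: the energy of that exchange is the cyanomethyl member's reaction energy less the 2-pyridyl member's.

On going from B3LYP-D3(BJ)/def2-SVP to ωB97M-V/def2-TZVP the reaction energy of the 2-pyridyl member shifts by -1.9 kcal/mol, the one of the cyanomethyl member by -1.7 kcal/mol; that takes the difference from -2.2 kcal/mol to -2.0 kcal/mol: a change of 0.2 kcal/mol.

In this class, where 387 pairs of 306 reactions are counted, by size, reaction energies shift by 1.3 kcal/mol in the median and differences change by 0.4 kcal/mol; eight in ten differences change by no more than 1.2 kcal/mol; 285 pairs can be ranked at B3LYP-D3(BJ)/def2-SVP, and at ωB97M-V/def2-TZVP the ranking is unchanged in 254, reversed in none and lost, as too close, in 31; this pair is part of that count.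

On a further pair from this class, estimate the difference at ωB97M-V/def2-TZVP by the one at B3LYP-D3(BJ)/def2-SVP; eight times out of ten the two lie within 1.2 kcal/mol; the ranking is kept in 254 of 285 ranked pairs; the 0.4 kcal/mol of a difference compares with 1.3 kcal/mol for a reaction energy on its own: at least double; whether either level is right in itself, these counts do not say.

This pair's own difference changes by 0.2 kcal/mol between the two settings, within the rule's 1.2 kcal/mol; and the cyanomethyl member keeps the lower reaction energy from B3LYP-D3(BJ)/def2-SVP to ωB97M-V/def2-TZVP.

How often such an estimate holds was counted on some computed cases of the class; for further cases it may hold less often.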